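`COC(=O)[C:6](Cl)=[CH2:9].FC(F)(F)[C:3](=[O:10])[O:2][OH:5]>>COC(=O)[C@@:6]1(Cl)[CH2:9][O:5]1.FC(F)(F)[C:3]([OH:10])=[O:2]`

`COC(=O)[C:6](Cl)=[CH2:9].C[C:3](=[O:10])[O:2][OH:5]>>COC(=O)[C@:6]1(Cl)[CH2:9][O:5]1.C[C:3]([OH:10])=[O:2]`

The two reactions shown share their class: either one, taken from left to right as drawn, is an epoxidation of an alkene by a peracid (the Prilezhaev reaction).

The change between the two reactions is one group on C3: the trifluoromethyl member carries a trifluoromethyl group there, the methyl member a methyl group. On the left of each arrow stand two molecules. One is the alkene, with a methylene end C9 double-bonded to C6, and C6 bearing a chlorine and a methyl ester group. The other is the peracid: C3 has a double bond to O10 and a single bond to O2, O2 is bonded to O5, and O5 carries H5. On the right stand an epoxide and a carboxylic acid. The epoxide is a three-membered ring of two carbons and one oxygen. Three bonds are new on the right-hand side of both reactions: C9-O5 and C6-O5 close the ring around O5, and H5-O10 makes the hydroxyl of the acid. Two are gone: O5-H5 and O5-O2. C9-C6 drops to a single bond in the ring. In the acid, O2-C3 rises to a double bond and C3-O10 drops to a single bond. The varied group stands on C3 on both sides: on an atom whose bonds to O2 and O10 change, and two bonds from O5 on the left. On the right it belongs to the acid, and the ring holds none of it.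

For both members the reaction energy is taken between the separate, relaxed molecules of the two sides, right-hand side less left-hand side; reactants and products keep the structures optimised at B3LYP-D3(BJ)/def2-SVP, at whichever level their energy is computed; reaction energies are ranked with their signs, the more negative being the lower, and not ranked at 1.0 kcal/mol or less apart; neither the kind of energy nor the medium changes: each number is an electronic reaction energy in the gas phase.

At B3LYP/def2-SVP the reaction energy of the trifluoromethyl member is -48.0 kcal/mol and that of the methyl member -44.4 kcal/mol, so that the trifluoromethyl member lies 3.6 kcal/mol lower.

For the reaction energy at B3LYP-D3(BJ)/def2-SVP the calculation returns -47.9 kcal/mol for the trifluoromethyl member and -44.3 kcal/mol for the methyl member, so that the trifluoromethyl member lies 3.6 kcal/mol lower.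

On paper, the methyl member's reaction forwards and the trifluoromethyl member's backwards add up to an exchange, whose energy is the methyl member's reaction energy less the trifluoromethyl member's.

The trifluoromethyl member's reaction energy shifts by +0.1 kcal/mol between B3LYP/def2-SVP and B3LYP-D3(BJ)/def2-SVP; the methyl member's shifts by +0.1 kcal/mol; the difference is +3.6 kcal/mol both times: unchanged to the tenth.

For 570 pairs from 412 reactions of the class, this change of level shifts a reaction energy by 0.1 kcal/mol and the difference within a pair by 0.1 kcal/mol, median sizes; in eight pairs out of ten the difference changes by at most 0.2 kcal/mol; for the 315 pairs that can be ranked at B3LYP/def2-SVP, the ranking at B3LYP-D3(BJ)/def2-SVP is the same in 309, reversed in none and too close to call in 6; this pair was itself counted.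

For one more pair from the class, estimate the difference at B3LYP-D3(BJ)/def2-SVP by the one at B3LYP/def2-SVP; eight times out of ten the two lie within 0.2 kcal/mol; of the 315 ranked pairs the ranking survives in 309; for a single reaction energy the median shift, 0.1 kcal/mol, is not above the 0.1 kcal/mol by which a difference changes; what is measured is the change of level, not the error of either level.

In this pair the difference is the same to the tenth at both settings, within the rule's 0.2 kcal/mol; and the trifluoromethyl member keeps the lower reaction energy from B3LYP/def2-SVP to B3LYP-D3(BJ)/def2-SVP.

How often such an estimate holds was counted on some computed cases of the class; for further cases it may hold less often.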